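Read from the structures as drawn, the first reactant `C=CC[N+:2](=[CH2:5])[O-:6]` carries a formally positive N2 between the methylene carbon C5 and the formally negative O6, with an allyl group as the third substituent on N2. The second reactant `[CH2:1]=[CH:4]CC#N` offers a terminal alkene, C4 and C1, in which C4 bears a cyanomethyl group and C1 is a bare methylene end. In the labelled reaction `C=CC[N+:2](=[CH2:5])[O-:6].N#CC[CH:4]=[CH2:1]>>C=CC[N:2]1[CH2:5][C@@H:4](CC#N)[CH2:1][O:6]1` two bonds form: C5-C4 is a new bond, and O6-C1 is a new bond. C5-N2 drops to a single bond, and C4-C1 drops to a single bond. The product `C=CC[N:2]1[CH2:5][C@@H:4](CC#N)[CH2:1][O:6]1` holds a ring of five members with the cyanomethyl group on C4. At the saddle point the reacting atoms form a ring of five atoms, and the shape is exo.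

How high is the barrier of this step, and which quantity does that word denote? How does the value depend on the kind of energy, and on the point from which the climb is counted? A convention comes first: barriers are counted from the separated molecules; unless something else is named they are given in electronic energy, in the gas phase, at ωB97M-V/def2-TZVP//B3LYP-D3(BJ)/def2-SVP. In that convention the calculation finds a barrier in electronic energy above the separated molecules at ωB97M-V/def2-TZVP//B3LYP-D3(BJ)/def2-SVP in the gas phase that comes to 11.8 kcal/mol.

The kind of energy is varied next, one correction at a time. On the geometry level itself, going from electronic energy to electronic energy with zero-point energy at B3LYP-D3(BJ)/def2-SVP in the gas phase raises the barrier, counted from the separated molecules, by 1.6 kcal/mol. For the thermal step, going from electronic energy to enthalpy at B3LYP-D3(BJ)/def2-SVP in the gas phase moves the barrier, counted from the separated molecules, by 0.9 kcal/mol, which counts as about the same. With the entropy term included, going from electronic energy to free energy (harmonic, 1 atm) at B3LYP-D3(BJ)/def2-SVP in the gas phase raises the barrier, counted from the separated molecules, by 14.2 kcal/mol. The treatment of low modes after Grimme places the entropy of each vibration between that of a harmonic oscillator and that of a free rotor, closer to the rotor the softer the vibration, while zero-point energy and enthalpy stay harmonic. With this treatment, going from electronic energy to free energy (low modes after Grimme, 1 atm) at B3LYP-D3(BJ)/def2-SVP in the gas phase raises the barrier, counted from the separated molecules, by 15.0 kcal/mol. The standard state remains, and for the harmonic variant the computed result is a barrier in free energy (harmonic, 1 M) above the separated molecules at ωB97M-V/def2-TZVP//B3LYP-D3(BJ)/def2-SVP in the gas phase that comes to 24.1 kcal/mol.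

The other choice concerns the starting point of the count. The two partners form a complex ahead of the saddle point, and the same saddle point then shows a barrier in electronic energy above the complex of the two partners at ωB97M-V/def2-TZVP//B3LYP-D3(BJ)/def2-SVP in the gas phase that comes to 19.6 kcal/mol. In free energy this zero yields a barrier in free energy (harmonic, 1 M) above the complex of the two partners at ωB97M-V/def2-TZVP//B3LYP-D3(BJ)/def2-SVP in the gas phase that comes to 21.9 kcal/mol. As for the distance between the two zeros, counted from the complex of the two partners the barrier in electronic energy at B3LYP-D3(BJ)/def2-SVP in the gas phase is 11.0 kcal/mol higher than counted from the separated molecules. The depth of the complex is no sharp number here: in a double-zeta basis close partners borrow each other's basis functions, and that lowers both the complex and the transition state by a few kcal/mol against the separated molecules.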